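The forecaster saw only the two drawn structures, the list of bonds that change, and the level and medium of the calculation to come; no energy, length or bond order was in view. The reactant `C[NH:9][N:2](C)[CH:7](C)[OH:6]` carries the hydroxyl oxygen O6 on carbon C7, and C7 is bonded to N2, which in turn is bonded to the amino nitrogen N9. In the product `C[NH:9][CH:7](C)[N:2](C)[OH:6]` the two groups have changed places. C7-O6 breaks and N2-N9 breaks, while C7-N9 forms and N2-O6 forms. The reacting atoms C7, O6, N2 and N9 make up a ring of four atoms at the transition state.

From these structures the forecaster reasoned that a double shift through so small a ring should be costly. It reasoned that both migrating groups would have to pass through bridging positions that suit neither a hydroxyl oxygen nor an amino nitrogen. The methyl groups were expected to give only weak help. The lone pairs on the heteroatoms were expected to be used up in the bridging itself, so the forecaster concluded that the barrier should be high. The forecaster assumed that breaking and forming would have gone equally far at the saddle point, so the transition state should be central. The breaking carbon-oxygen bond was expected to be strongly stretched. The forming nitrogen-oxygen bond was expected to be somewhat shorter than it, since the forecaster mistakenly thought nitrogen-oxygen single bonds intrinsically shorter (that of a hydroxylamine is in fact slightly longer than the carbon-oxygen bond of an alcohol) and pictured the oxygen bridging almost symmetrically.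

The geometry comes before the energy. At the start the optimised structures have C7-O6 measuring 1.41 Å at the reactant end of the path and N2-N9 measuring 1.40 Å. The saddle point, marked by a single imaginary frequency of 866i cm-1, shows C7-O6 measuring 2.10 Å at the transition state. The forecast of 2.02 Å for C7-O6 is 0.08 Å shorter than the calculated value and counts as a hit. The other contact of the migrating oxygen appears as N2-O6 measuring 2.19 Å. For this distance, the forecast of 1.88 Å for N2-O6 is 0.31 Å shorter than the calculated value. The amino nitrogen is bound on both sides, with C7-N9 measuring 1.65 Å and N2-N9 measuring 1.73 Å.

How far each bond has come is a question of bond order, and here bond orders are Wiberg bond orders in the IAO basis and charges are IAO charges, at B3LYP-D3(BJ)/def2-SVP. On the oxygen side, C7-O6 stands at 80% of its change in bond order at the transition state, whereas N2-O6 stands at 20% of its change in bond order. On the nitrogen side, C7-N9 stands at 63% of its change in bond order and N2-N9 stands at 38% of its change in bond order. The oxygen bears a charge of -0.53 e on O6 at the reactant end of the path and a charge of -0.84 e on O6 at the transition state. Over the whole ring, on average the four forming and breaking bonds stand at 50% of their change in bond order. As to the position of the saddle point, the blind forecast that the transition state would be central holds: the transition state is central.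

The height of the saddle point remains. The convention for the energies: barriers are counted from the minimum at the reactant end of the path; unless something else is named they are given in electronic energy, in the gas phase, at ωB97M-V/def2-TZVP//B3LYP-D3(BJ)/def2-SVP. The calculation finds a 12.5 kcal/mol reaction energy in electronic energy between the minima at the two ends of the path at ωB97M-V/def2-TZVP//B3LYP-D3(BJ)/def2-SVP in the gas phase. The climb to the ring of four atoms comes out as a barrier in electronic energy above the minimum at the reactant end of the path at ωB97M-V/def2-TZVP//B3LYP-D3(BJ)/def2-SVP in the gas phase that comes to 91.9 kcal/mol. The blind forecast of 54.0 kcal/mol for the barrier in electronic energy above the minimum at the reactant end of the path at ωB97M-V/def2-TZVP//B3LYP-D3(BJ)/def2-SVP in the gas phase lies 37.9 kcal/mol under the calculated value.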